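Take the step as drawn: `CCC[C:8]1=[CH:9][C@@H:2]([B:5](OC)OC)[CH:7]=[CH:1]1>>CCC[C:8]1=[CH:1][C@H:7]([B:5](OC)OC)[CH:2]=[CH:9]1`. Which groups sit on the reacting atoms and next to them? C2 bears a hydrogen and a dimethoxyboryl group, attached through its boron atom, B5. The ring neighbours of C2 are C7 and C9, and each carries one hydrogen. C1 also carries one hydrogen, and C8 carries a propyl group. The reactant has a five-membered carbon ring with two double bonds, C7-C1 and C8-C9, and C2 is its saturated ring carbon. The step drawn here, read from left to right, is a [1,5]-sigmatropic shift of a boryl group around a cyclopentadiene ring. The two sides of this step are mirror images of one molecule, which a drawing without stereo marks does not show: the step is degenerate. Which bonds change, then? B5-C2 breaks and B5-C7 forms. C7-C1 drops to a single bond, and C8-C9 drops to a single bond. C2-C9 rises to a double bond, and C1-C8 rises to a double bond. What is new in the product? C7 is now the saturated ring carbon, with the boryl group and a hydrogen on it, and C2 keeps a hydrogen as its one substituent. Gas phase, electronic energies, barriers from the reactant at its lowest located minimum; the geometries come from B3LYP-D3(BJ)/def2-SVP. At B3LYP-D3(BJ)/def2-SVP this step's barrier is 14.3 kcal/mol, at ωB97M-V/def2-TZVP 14.9 kcal/mol: a move by +0.6 kcal/mol. Eight of ten of the 92 steps of its class computed alike show a move between -2.2 kcal/mol and +0.2 kcal/mol, with a median of -0.7 kcal/mol: this step lies over the upper end of that span. The steps scatter around the class's median move, -0.7 kcal/mol, by more than its size, so mind the allowance first; what carries over to a next step computed alike is the barrier at B3LYP-D3(BJ)/def2-SVP plus the class's median, with an allowance of 1.5 kcal/mol, as an estimate of the barrier at ωB97M-V/def2-TZVP: eight of ten or more of the counted steps lay inside. If nothing is added, this step's barrier at B3LYP-D3(BJ)/def2-SVP is 0.6 kcal/mol off the one at ωB97M-V/def2-TZVP; the class's median added gives a sum of 13.6 kcal/mol, 1.3 kcal/mol away: within the allowance; here the barrier at B3LYP-D3(BJ)/def2-SVP taken as it is lies nearer than the sum; that allowance is the span's longer side from the median: a step can lie beyond the end nearer the median and within the allowance. The 92 steps counted include this step.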